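Question: for the loss of dihydrogen from the methyl ether `[CH3:5][O:1]C(N)CN`, how high is the barrier at each of the levels applied to the same optimised structures, and how does the number move from one level to the next?

At the saddle point the reacting atoms C5, H5a and H5b form a ring of three atoms. The labelled reaction is `NCC(N)[O:1][CH3:5]>>[H]/[C-:5]=[O+:1]/C(N)CN.[H][H]`. In the reactant `NCC(N)[O:1][CH3:5]` the carbon C5 is the methyl carbon on the ether oxygen O1, and it carries H5a and H5b along with one further hydrogen that stays where it is. Both departing hydrogens leave from this one carbon. C5-H5a breaks, C5-H5b breaks, and H5a-H5b forms, so that the two atoms leave as `[H][H]`. What remains is `[H]/[C-:5]=[O+:1]/C(N)CN`, drawn with a negative formal charge on C5 and a positive one on O1, and C5-O1 rises to a double bond. The rest of the chain, with its two amino groups, is drawn alike on both sides of the arrow.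

The structures say which bonds change; they give no energy. How high does the saddle point of this three-atom ring lie above the reactant? How does that height answer to a change of level? What does the dispersion term do to it?

A convention comes before any energy: unless something else is named, an energy here is an electronic energy at B3LYP-D3(BJ)/def2-SVP in the gas phase, and a barrier is counted from the minimum at the reactant end of the path.

For the climb itself, the calculation finds that the barrier in electronic energy above the minimum at the reactant end of the path in the gas phase, always with the saddle point and the minima on both sides as optimised at B3LYP-D3(BJ)/def2-SVP, comes to 86.0 kcal/mol at B3LYP-D3(BJ)/def2-SVP, 86.3 kcal/mol at B3LYP/def2-SVP, 92.2 kcal/mol at M06-2X/def2-TZVP and 89.4 kcal/mol at ωB97M-V/def2-TZVP.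

The reaction energies form a second set. At the level of the geometry the calculation gives a 76.4 kcal/mol reaction energy in electronic energy between the minima at the two ends of the path at B3LYP-D3(BJ)/def2-SVP in the gas phase. With the dispersion term left out it gives a 75.9 kcal/mol reaction energy in electronic energy between the minima at the two ends of the path at B3LYP/def2-SVP//B3LYP-D3(BJ)/def2-SVP in the gas phase. The next level gives a 77.8 kcal/mol reaction energy in electronic energy between the minima at the two ends of the path at M06-2X/def2-TZVP//B3LYP-D3(BJ)/def2-SVP in the gas phase. The remaining one gives a 75.6 kcal/mol reaction energy in electronic energy between the minima at the two ends of the path at ωB97M-V/def2-TZVP//B3LYP-D3(BJ)/def2-SVP in the gas phase.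

Now the shifts of the barrier against the level of the geometry, in the same order of levels. On the dispersion term the calculation finds that at B3LYP-D3(BJ)/def2-SVP, in electronic energy, the D3(BJ) dispersion term moves the barrier, counted from the minimum at the reactant end of the path, by 0.3 kcal/mol, which counts as about the same. For the next level the calculation finds that going from B3LYP-D3(BJ)/def2-SVP to M06-2X/def2-TZVP//B3LYP-D3(BJ)/def2-SVP, in electronic energy in the gas phase, raises the barrier, counted from the minimum at the reactant end of the path, by 6.2 kcal/mol. For the remaining level it finds that going from B3LYP-D3(BJ)/def2-SVP to ωB97M-V/def2-TZVP//B3LYP-D3(BJ)/def2-SVP, in electronic energy in the gas phase, raises the barrier, counted from the minimum at the reactant end of the path, by 3.4 kcal/mol.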